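`CC(C)(C)/[CH:4]=[CH:3]/[CH2:7][Se@@:8](C)=[O:2]`

A tert-butyl group and one hydrogen sit on C4, one end of a trans alkene, in the step as drawn: `CC(C)(C)/[CH:4]=[CH:3]/[CH2:7][Se@@:8](C)=[O:2]>>CC(C)(C)[C@H:4]([O:2][Se:8]C)[CH:3]=[CH2:7]`. The step drawn here, read from left to right, is a [2,3]-sigmatropic rearrangement of an allylic sulfoxide or selenoxide (the Mislow-Evans type). The other alkene carbon, C3, carries one hydrogen and the methylene carbon C7, and C7 is bonded to Se8. Se8 bears a methyl group and the doubly bonded oxygen O2, and it is drawn as a stereocentre. The reactant is an allylic methyl selenoxide. The product has a terminal alkene: C3 and C7 make up a vinyl group on C4. C4 also bears O2, which is singly bonded to Se8, and Se8 carries the methyl group. C4-O2 forms and C7-Se8 breaks. C3-C7 rises to a double bond, C4-C3 drops to a single bond, and Se8-O2 drops to a single bond. At the saddle point the reacting atoms C4, C3, C7, Se8 and O2 form a ring of five atoms. In the product C4 is a stereocentre, drawn with one configuration. The barriers told here are electronic energies, all at B3LYP-D3(BJ)/def2-SVP; nothing was optimised in a solvent model: the gas-phase geometries are kept, and the energy in such a model is computed on them as they are; every barrier is taken from the reactant at its lowest located minimum. In the gas phase this step's barrier is 7.1 kcal/mol; in a conductor-like polarizable continuum model of toluene it is 8.9 kcal/mol; the shift with the change of medium is +1.8 kcal/mol. With 157 steps of this class counted, the barrier shifts by a median of +1.5 kcal/mol, in eight of ten steps by +1.0 kcal/mol to +1.8 kcal/mol; this step, itself counted, lies at the upper edge of that span. As for a further step of this class, add 1.5 kcal/mol to its barrier in the gas phase to estimate the one in the conductor-like model of toluene; the margin that goes with the estimate is 0.5 kcal/mol, the span's greatest distance from the median; no error of a continuum model is in that margin, only the spread of the shift. Worked through for this step, 7.1 kcal/mol plus 1.5 kcal/mol equals 8.6 kcal/mol; the calculation in the conductor-like model of toluene gives 8.9 kcal/mol; the two lie 0.3 kcal/mol apart, inside the margin; the barrier in the gas phase, left as it is, lies 1.8 kcal/mol from the value computed in the conductor-like model of toluene.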